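Let us start with what is drawn. In `O=C(OCc1ccccc1)[CH:2]=[CH2:6]` the alkene carbon C2 carries the benzyl ester group, while C6 is an unsubstituted methylene end. The other molecule, `[N-:3]=[N+:5]=[O:7]`, is a chain of three atoms, with N3 at one end, O7 at the other and N5 between them. In the product `O=C(OCc1ccccc1)[C@H:2]1[N:3]=[N:5][O:7][CH2:6]1` the N3-C2 bond forms and the O7-C6 bond forms, so a ring closes. The C6-C2 bond drops to a single bond, and so does the N5-O7 bond. At the saddle point the reacting atoms form a ring of five atoms, and the ester carbonyl group is s-cis to the reacting C6-C2 double bond.

How high is the barrier, and what do we mean when we say that word? We need a convention before we write any number: the level is ωB97M-V/def2-TZVP//B3LYP-D3(BJ)/def2-SVP in the gas phase and the energies are given in electronic energy, unless something else is named; a barrier is counted from the separated molecules.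

On that footing the saddle point has a barrier in electronic energy above the separated molecules at ωB97M-V/def2-TZVP//B3LYP-D3(BJ)/def2-SVP in the gas phase that comes to 27.7 kcal/mol.

Now we walk through the kinds of energy, one at a time. As for the zero-point energy, going from electronic energy to electronic energy with zero-point energy at B3LYP-D3(BJ)/def2-SVP in the gas phase moves the barrier, counted from the separated molecules, by 0.9 kcal/mol, which counts as about the same. With it included we write a barrier in electronic energy with zero-point energy above the separated molecules at ωB97M-V/def2-TZVP//B3LYP-D3(BJ)/def2-SVP in the gas phase that comes to 28.7 kcal/mol.

The enthalpy of activation is the difference in enthalpy between the transition state and the chosen starting point, thermal terms included. For our cycloaddition, going from electronic energy to enthalpy at B3LYP-D3(BJ)/def2-SVP in the gas phase moves the barrier, counted from the separated molecules, by 0.1 kcal/mol, which counts as about the same. The next line on the board is a barrier in enthalpy above the separated molecules at ωB97M-V/def2-TZVP//B3LYP-D3(BJ)/def2-SVP in the gas phase that comes to 27.8 kcal/mol.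

What does the free energy do? In the calculation, going from electronic energy to free energy (harmonic, 1 atm) at B3LYP-D3(BJ)/def2-SVP in the gas phase raises the barrier, counted from the separated molecules, by 11.7 kcal/mol. The same saddle point now has a barrier in free energy (harmonic, 1 atm) above the separated molecules at ωB97M-V/def2-TZVP//B3LYP-D3(BJ)/def2-SVP in the gas phase that comes to 39.5 kcal/mol. With the other treatment of the low modes we get a barrier in free energy (low modes after Grimme, 1 atm) above the separated molecules at ωB97M-V/def2-TZVP//B3LYP-D3(BJ)/def2-SVP in the gas phase that comes to 40.1 kcal/mol. With the other standard state we get a barrier in free energy (harmonic, 1 M) above the separated molecules at ωB97M-V/def2-TZVP//B3LYP-D3(BJ)/def2-SVP in the gas phase that comes to 37.6 kcal/mol.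

The last question is the starting point of the count. The two molecules form a complex, and we can count from there. The computed result is a barrier in electronic energy above the complex of the two partners at ωB97M-V/def2-TZVP//B3LYP-D3(BJ)/def2-SVP in the gas phase that comes to 32.6 kcal/mol. For the free energy from this zero we write a barrier in free energy (harmonic, 1 atm) above the complex of the two partners at ωB97M-V/def2-TZVP//B3LYP-D3(BJ)/def2-SVP in the gas phase that comes to 35.0 kcal/mol.

How far apart do the two zeros lie at the level of the geometries? There, counted from the complex of the two partners the barrier in electronic energy at B3LYP-D3(BJ)/def2-SVP in the gas phase is 6.0 kcal/mol higher than counted from the separated molecules. The depth of the complex is no sharp number here: in a double-zeta basis close partners borrow each other's basis functions, and that lowers both the complex and the transition state by a few kcal/mol against the separated molecules.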